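`CC(C)OC/[CH:3]=[O+:8]/[BH3-:5]`

A borane group sits on the carbonyl oxygen O8 and an isopropoxymethyl group on the carbonyl carbon C3 in the step drawn as `CC(C)OC/[CH:3]=[O+:8]/[BH3-:5]>>CC(C)OC[CH2:3][O:8][BH2:5]`. As drawn, from left to right, this step is a hydride shift from boron to carbon in the Lewis adduct of a borane and a carbonyl compound. The reactant is a single molecule, an aldehyde whose oxygen is bonded to boron, and it bears two formal charges: plus on O8, minus on B5. C3 carries one hydrogen and is doubly bonded to O8, while B5 carries three hydrogens, H5 among them. The product is again a single molecule, an alkoxyborane with no formal charge on any atom. On the product side the H5-C3 bond is new, and the B5-H5 bond is gone. B5 and C3 are the two neighbours of O8, and H5 changes from the one to the other. C3-O8 drops to a single bond. C3 is now a methylene carbon bearing two hydrogens, the former H5 one of them, and B5 stands with two hydrogens and three bonds in all. Each reaction energy is the difference between the reactant and the product, each at its lowest located minimum: what the product side has, less what the reactant side has; the class is one in which one molecule becomes another; everything here is at B3LYP-D3(BJ)/def2-SVP in the gas phase, the geometries and harmonic frequencies too. A correction of +2.8 kcal/mol leads from this step's reaction energy of -41.1 kcal/mol in electronic energy to -38.3 kcal/mol with zero-point energy. Every vibration keeps some energy even at absolute zero, its zero-point energy; no molecule is gained or lost here, so the correction reflects stiffer or softer vibrations, not more or fewer of them. Whatever the class, over 14,077 computed steps in which one molecule becomes another, the largest with 26 non-hydrogen atoms, the median of the corrections is 0.0 kcal/mol and four in five fall between -0.9 kcal/mol and +1.8 kcal/mol; for a step whose class is not counted, that gives: the electronic reaction energy as it stands, margin 1.8 kcal/mol. +2.6 kcal/mol is the median correction of 253 counted steps of this one class; four in five of them lie from +2.1 kcal/mol to +2.8 kcal/mol; this step's own correction lies at the upper end of that range. The reaction energy with zero-point energy of a further step of this class is estimated by its electronic reaction energy plus 2.6 kcal/mol, the margin being 0.5 kcal/mol, that range's farthest reach from its median; neither margin says how accurate a reaction energy is at this level: each measures the spread of the correction. Worked on this step, the rule by the count of molecules keeps -41.1 kcal/mol; computed: -38.3 kcal/mol; 2.8 kcal/mol apart, outside the count's margin of 1.8 kcal/mol. By the class's median, -41.1 kcal/mol plus 2.6 kcal/mol, the estimate for this step is -38.5 kcal/mol: a gap of 0.2 kcal/mol to the computed -38.3 kcal/mol, inside the class's margin of 0.5 kcal/mol; here the class's rule comes nearer.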